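`CCC(=O)[C:4]1=[CH:8][C@H:3](C)[O:7][C:5](=O)[CH2:1]1`

Let us begin with what sits where on the board. The reactant is a six-membered ring with an ester group built into it. C5 is the carbonyl carbon of that ester, O7 is its ring oxygen, and C1 is a methylene that joins C5 to C4. C4 carries a propanoyl group and is doubly bonded to C8. C8 bears one hydrogen and is joined to C3. C3 carries a methyl group and one hydrogen, is a stereocentre as drawn, and is bonded to O7. So the ring reads C1, C4, C8, C3, O7, C5 and back to C1. Look at how the ester unit sits in that ring: C5 and O7 stand side by side, flanked by C1 on the carbon side and C3 on the oxygen side.

We write the step out: `CCC(=O)[C:4]1=[CH:8][C@H:3](C)[O:7][C:5](=O)[CH2:1]1>>CCC(=O)[C:4](/[CH:8]=[CH:3]\C)=[CH2:1].O=[C:5]=[O:7]`.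

The step drawn here, read from left to right, is a retro-hetero-Diels-Alder loss of carbon dioxide from a 3,6-dihydro-2-pyranone to a diene.

Across the arrow, C1-C5 breaks and C3-O7 breaks. C1-C4 rises to a double bond, C8-C3 rises to a double bond, and O7-C5 rises to a double bond. C4-C8 drops to a single bond. The carbon dioxide holds C5 and O7. The other product holds the propanoyl group on C4, with C1 and C3 at the two ends of its diene.

What would one expect from the structures alone? The forecaster reasoned that a ring shedding so stable a small molecule would open through one saddle point, with no pause at an intermediate. The forecaster judged C3-O7 to be the weaker and more polarizable of the two breaking bonds. It reasoned that allylic character building at C3 would assist that stretching. Any help for C1-C5 from the propanoyl group would arrive only once C1-C4 was largely a double bond. The forecaster concluded that C3-O7 would lead and C1-C5 would lag. The forecaster argued that both bonds would have to lengthen before the new double bonds were largely formed, and that the transition state would thus lie in the central part of the path. The forecaster also reasoned that the tearing of two sigma bonds would fix the height of the barrier.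

Now to the calculation. For the energies on the board we use one convention: unless something else is named, an energy here is an electronic energy at B3LYP-D3(BJ)/def2-SVP in the gas phase, and a barrier is counted from the minimum at the reactant end of the path. By bond order is meant the Wiberg bond order in the IAO basis, by charge the IAO charge.

How many stages does the path have? The blind forecast that the path would run in one stage holds: the path has a single stage.

Where on it does the transition state lie? The transition state comes at 55% of the stretch of the path in which the bonds change.

Let us read the two breaking bonds at that spot. At 55% of the stretch of the path in which the bonds change the electronic energy at B3LYP-D3(BJ)/def2-SVP in the gas phase is 43.0 kcal/mol above the minimum at the reactant end of the path, with C1-C5 at 1.75 Å (bond order 0.62), C3-O7 at 2.26 Å (0.24).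

The position of the saddle point comes next. The blind forecast that the transition state would be central holds: judged by how far the bond changes have come, the transition state is central.

Do C1-C5 and C3-O7 change together or one after the other? The forecast that C3-O7 would change before C1-C5 along the path holds: along the path C1-C5 lags behind C3-O7. Each bond has its own midpoint to look at. C3-O7 is half changed at 41% of the stretch of the path in which the bonds change, and C1-C5 is half changed at 64% of that stretch.

How high is that saddle point? On the energy side we are looking at a barrier in electronic energy above the minimum at the reactant end of the path at B3LYP-D3(BJ)/def2-SVP in the gas phase that comes to 43.0 kcal/mol. Beside it stands a barrier in electronic energy above the minimum at the reactant end of the path at ωB97M-V/def2-TZVP//B3LYP-D3(BJ)/def2-SVP in the gas phase that comes to 49.6 kcal/mol. The blind forecast of 37.0 kcal/mol for the barrier in electronic energy above the minimum at the reactant end of the path at B3LYP-D3(BJ)/def2-SVP in the gas phase lies 6.0 kcal/mol under the calculated value.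

Now we walk on along the path and look at C1-C5 and C3-O7 once more. At 96% of the stretch of the path in which the bonds change the electronic energy at B3LYP-D3(BJ)/def2-SVP in the gas phase is 22.7 kcal/mol above the minimum at the reactant end of the path, with C1-C5 at 2.29 Å (bond order 0.10), C3-O7 at 2.54 Å (0.02).

The point at 96% of that stretch is not the path's end: its energy stands 22.4 kcal/mol above the minimum at the product end of the path. The calculation gives a 0.3 kcal/mol reaction energy in electronic energy between the minima at the two ends of the path at B3LYP-D3(BJ)/def2-SVP in the gas phase.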